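Problem. An amide-bearing alkyne rearranges to an allene in a single step, `C[CH:3]([C:9]#[CH:8])[C:7](N)=O>>C[CH:3]=[C:9]=[CH:8][C:7](N)=O`. How high is the barrier above the reactant, and where between the two sides does the transition state stand? The answer is wanted in the following convention. The RGD1 data set reports no path followed from this saddle point at a DFT level; it assigned the saddle point to this reaction with a trained classifier. The saddle point and the energies are the set's: electronic energies at B3LYP-D3/TZVP in the gas phase, each side as the set optimised it. Ours, at B3LYP-D3(BJ)/def2-SVP on the set's geometries, are the bond orders (Wiberg, IAO basis) and the IAO charges.

Solution. In the reactant `C[CH:3]([C:9]#[CH:8])[C:7](N)=O` the amide carbon C7 is bonded to C3, which also carries a methyl group and the alkyne carbon C9. In the product `C[CH:3]=[C:9]=[CH:8][C:7](N)=O` C7 is bonded to C8. Between the two structures C3-C7 breaks and C7-C8 forms, while C3-C9 rises to a double bond and C9-C8 drops to a double bond. The reacting atoms C3, C9, C8 and C7 form a ring of four atoms at the transition state.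

How high should such a shift lie? The forecaster reasoned that a carbon group migrating through a tight four-membered arrangement would be costly, since the linear alkyne would have to bend toward C7 and the overlap would be poor. It thought that the carbonyl carbon and the methyl group on C3 would ease the cost somewhat. The forecaster judged alkyne and allene to be about equally stable, so it expected two stretched partial bonds of similar length, with C7-C8 expected to be slightly the longer.

For the height of the step the calculation gives a barrier above the reactant that comes to 76.3 kcal/mol. On this energy: the blind forecast of 46.0 kcal/mol for the barrier came out 30.3 kcal/mol too low. For the balance between the two sides the calculation gives a reaction energy that comes to -6.9 kcal/mol. At this level the allene lies below the alkyne, whereas the forecaster had judged them about equally stable. The back reaction has a reverse barrier of 83.2 kcal/mol above the product.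

The geometry of the four-atom ring comes next. On the new bond: the blind forecast of 2.20 Å for C7-C8 at the transition state came out 0.09 Å too long, which counts as a hit. On the bond being given up: the forecast of 2.10 Å for C3-C7 came out 0.04 Å too short, which counts as a hit. In bond-order terms the calculation gives C7-C8 with a bond order of 0.29 and C3-C7 with a bond order of 0.31. On the position of the saddle point: on average the two forming and breaking bonds stand at 48% of their change in bond order, and the transition state is central.

In short: a barrier of 76.3 kcal/mol above the reactant at B3LYP-D3/TZVP; a central transition state.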